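We begin with the ring of six reacting atoms at the saddle point of `C[C:6](C)=[N:4][CH2:2]C.[NH:1]=[CH2:7]>>C[C:6](C)(/[N:4]=[CH:2]\C)[CH2:7][NH2:1]`. Let us walk round it on the whiteboard: C2, H2, N1, C7, C6, N4, and back to C2. On the left stand two molecules. One brings N1 doubly bonded to C7; the other carries N4 between C6, which holds two methyl groups, and C2, which holds one methyl group and H2.

Reading across to the right, C6-C7 forms and N1-H2 forms, while C2-H2 breaks. C7-N1 drops to a single bond, C6-N4 drops to a single bond, and C2-N4 rises to a double bond. So two new bonds appear and one is lost, H2 passes from C2 to N1, and the product has C7 as a methylene group between C6 and N1.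

We locate the saddle point and the minima on both sides at B3LYP-D3(BJ)/def2-SVP in the gas phase. Every other level we take up is a single point on those geometries. Two questions now stand on the board. How high is this saddle point above the starting molecules? And what does a change of level do to that number?

We need our convention in place: barriers are counted from the separated molecules; unless something else is named they are given in electronic energy, in the gas phase, at B3LYP-D3(BJ)/def2-SVP.

We write up the shifts ahead of the barriers, one at a time. The dispersion term gets the opening line of the column. At B3LYP-D3(BJ)/def2-SVP, in electronic energy, the D3(BJ) dispersion term lowers the barrier, counted from the separated molecules, by 7.6 kcal/mol. Next on the board, going from B3LYP-D3(BJ)/def2-SVP to M06-2X/def2-TZVP//B3LYP-D3(BJ)/def2-SVP, in electronic energy in the gas phase, raises the barrier, counted from the separated molecules, by 7.1 kcal/mol. For the last shift on the board, going from B3LYP-D3(BJ)/def2-SVP to ωB97M-V/def2-TZVP//B3LYP-D3(BJ)/def2-SVP, in electronic energy in the gas phase, raises the barrier, counted from the separated molecules, by 9.7 kcal/mol.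

Now the barriers themselves, in the same order. The calculation starts us at a barrier in electronic energy above the separated molecules at B3LYP-D3(BJ)/def2-SVP in the gas phase that comes to 25.7 kcal/mol. With the dispersion term switched off, we write down a barrier in electronic energy above the separated molecules at B3LYP/def2-SVP//B3LYP-D3(BJ)/def2-SVP in the gas phase that comes to 33.4 kcal/mol. The next single point yields a barrier in electronic energy above the separated molecules at M06-2X/def2-TZVP//B3LYP-D3(BJ)/def2-SVP in the gas phase that comes to 32.8 kcal/mol. And the final single point on our list delivers a barrier in electronic energy above the separated molecules at ωB97M-V/def2-TZVP//B3LYP-D3(BJ)/def2-SVP in the gas phase that comes to 35.4 kcal/mol.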